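How close can somebody get to this transition state with nothing but the drawn structures in hand?

Let us begin with what the forecaster could see, and what it could not. It had the structures, the list of bonds that change, the level and the medium, and it had no number of the calculation. Here is the reaction it looked at: `[BH3-:9][NH3+:1].CCC[C@@H](C)[CH:4]=[O:3]>>[BH2:9][NH2:1].CCC[C@@H](C)[CH2:4][OH:3]`.

As drawn, from left to right, this step is a transfer of two hydrogens from an amine borane to a carbonyl group.

Partner A is `[BH3-:9][NH3+:1]`, which bears N1, H9, H1 and B9, and partner B is `CCC[C@@H](C)[CH:4]=[O:3]`, which bears O3 and C4.

Read the drawing slowly. On the left, H9 is bonded to B9 and H1 is bonded to N1, while C4 carries a double bond to O3. Boron bears a formal negative charge there and nitrogen a formal positive one. On the right, the former H9 is bonded to C4, the former H1 is bonded to O3, and both formal charges are gone. So H1-N1 and B9-H9 break, H1-O3 and H9-C4 form, and C4-O3 drops to a single bond. The branched carbon chain on C4 carries no label and appears unchanged on the right.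

The forecaster reasoned that H9 would cross to C4 and H1 would cross to O3 in a single pass. It thought that bond breaking and bond making would be well synchronized, with the motion of H9 leading. It guessed a barrier above the complex of the two partners from that picture. It expected B9-H9 to be stretched appreciably beyond its normal length. The forecaster expected the new H9-C4 bond to be still long and roughly midway in its formation. It expected H1 to be less far across than H9. The forecaster concluded that the transition state would be central.

Now to the calculation. The level is ωB97M-V/def2-TZVP//B3LYP-D3(BJ)/def2-SVP in the gas phase and the energies are given in electronic energy, unless something else is named; a barrier is counted from the complex of the two partners. The path runs in one stage. To cross the saddle point, the two partners face a barrier in electronic energy above the complex of the two partners at ωB97M-V/def2-TZVP//B3LYP-D3(BJ)/def2-SVP in the gas phase that comes to 14.7 kcal/mol. The blind forecast of 22.0 kcal/mol for the barrier in electronic energy above the complex of the two partners at ωB97M-V/def2-TZVP//B3LYP-D3(BJ)/def2-SVP in the gas phase lies 7.3 kcal/mol over the calculated value. The same path carries a reaction energy in electronic energy between the minima at the two ends of the path at ωB97M-V/def2-TZVP//B3LYP-D3(BJ)/def2-SVP in the gas phase that comes to -16.0 kcal/mol.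

What does the saddle-point geometry cost each partner? The electronic distortion energy of partner A at B3LYP-D3(BJ)/def2-SVP in the gas phase, 19.2 kcal/mol, is larger than that of partner B, 14.3 kcal/mol. Set against that cost stands an electronic interaction energy of -34.4 kcal/mol between the two distorted partners at the transition state at B3LYP-D3(BJ)/def2-SVP in the gas phase. Among the frontier orbitals, the gap from the HOMO of partner B to the LUMO of partner A at B3LYP-D3(BJ)/def2-SVP, 7.0 eV, is larger than the gap from the HOMO of partner A to the LUMO of partner B at B3LYP-D3(BJ)/def2-SVP, 6.7 eV.

Now the atoms themselves, with H9 as the place to start. On the boron side, the optimised structure has B9-H9 measuring 1.23 Å at the reactant end of the path and B9-H9 measuring 1.35 Å at the transition state. The forecast of 1.36 Å for B9-H9 is 0.01 Å longer than the calculated value and counts as a hit. At the carbon that receives H9, the calculation has H9-C4 measuring 1.42 Å, beside H9-C4 measuring 1.11 Å at the product end of the path. The blind forecast of 1.42 Å for H9-C4 at the transition state is exactly the calculated value and counts as a hit.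

H1 travels between N1 and O3. Its old bond shows H1-N1 measuring 1.04 Å at the reactant end of the path and H1-N1 measuring 1.15 Å at the transition state. Its new bond shows H1-O3 measuring 1.35 Å and H1-O3 measuring 0.97 Å at the product end of the path.

Bond orders and charges carry the account on from here. The charges are IAO charges and the bond orders are of Wiberg's kind, in the IAO basis, at B3LYP-D3(BJ)/def2-SVP. Among the new bonds, the bond order of H1-O3 at the transition state, 0.30, is smaller than that of H9-C4, 0.40. Among the old bonds, the bond order of H1-N1 at the transition state, 0.59, and that of B9-H9, 0.55, are about the same. At the heavy atoms, the saddle point shows a bond order of 1.39 for C4-O3 at the transition state and a bond order of 0.91 for B9-N1.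

The charge account runs across the two partners. Partner A has given up 0.23 e of charge at the transition state, and partner B has taken up 0.23 e of charge at the transition state. Boron shows a charge of -0.35 e on B9 at the reactant end of the path and a charge of -0.18 e on B9 at the transition state. Oxygen shows a charge of -0.39 e on O3 at the reactant end of the path and a charge of -0.54 e on O3 at the transition state. The travelling H9 shows a charge of -0.05 e on H9 at the reactant end of the path and a charge of 0.03 e on H9 at the transition state.

How far along is each bond, then? On the route of H9, B9-H9 has made 44% of its change in bond order, and H9-C4 has made 42% of its change in bond order. At the transition state, B9-H9 and H9-C4 are about equally far along. On the route of H1, H1-N1 has made 29% of its change in bond order at the transition state, and H1-O3 has made 29% of its change in bond order. At the transition state, H1-O3 and H1-N1 are about equally far along. On average the four forming and breaking bonds stand at 36% of their change in bond order at the transition state, with a synchronicity of 0.87 at the transition state. The blind forecast that the transition state would be central does not hold: the saddle point is early.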